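What could be known before any calculation? The forecaster saw the two reactants, `C=[CH:8][CH:2]=O` and `N[NH:4]N`, the two products, `C=[CH2:8]` and `N[N:4](N)[CH:2]=O`, and the list of bonds that change. It saw no energy, no distance and no bond order. As drawn, C2 is the aldehyde carbon and C8 the vinyl carbon bonded to it, and N4 is the middle nitrogen of the second reactant and carries H4. Between reactants and products N4-C2 forms and H4-C8 forms, while N4-H4 breaks and C2-C8 breaks. The reacting atoms make a ring of four at the transition state.

How high should the barrier be? The forecaster reasoned that a ring this small is costly and that the carbon-carbon bond to be cleaved is a firm one. It thought that nothing would help the hydrogen from one atom to the other. The forecaster argued that the two amino neighbours should make N4 a keener nucleophile and that the aldehyde carbon should accept it readily. It reasoned that C8 could carry some negative charge. The forecaster judged that exchanges of this type fall within a certain range, and it expected this one to lie in the lower part of that range.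

What of the geometry? The forecaster pictured N4 as largely bound to C2 at the saddle point, so N4-C2 should be somewhat beyond a normal single bond. It expected H4 to hang between N4 and C8, with N4-H4 clearly stretched from its resting length. The forecaster judged that these features, along with a mildly favourable reaction energy, would make the transition state central.

The saddle point and the energies are the RGD1 data set's: electronic energies at B3LYP-D3/TZVP in the gas phase, each side as the set optimised it, each molecule on its own. The set assigned the saddle point to this reaction with a trained classifier and reports no path followed from it at a DFT level. Bond orders (Wiberg, IAO basis) and IAO charges are ours, at B3LYP-D3(BJ)/def2-SVP on the set's geometries.

The first thing to know is how close N4 stands to C2. The optimised saddle point has an N4-C2 distance of 1.63 Å at the transition state. On that length: the forecast of 1.58 Å for N4-C2 came out 0.05 Å too short, which counts as a hit. Next, where is H4 relative to the nitrogen it leaves? The same structure shows an N4-H4 distance of 1.27 Å. The forecast of 1.28 Å for N4-H4 came out 0.01 Å too long, which counts as a hit. The other two sides of the ring complete the picture, with an H4-C8 distance of 1.41 Å and a C2-C8 distance of 1.95 Å.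

Distances alone do not say how much bonding there is, and bond orders have to be asked. For the forming pair, the bond order of H4-C8 at the transition state, 0.36, is smaller than that of N4-C2, 0.72. For the breaking pair, the bond order of N4-H4 at the transition state, 0.44, and that of C2-C8, 0.47, are about the same. How far has each bond come as a share of its whole change? On the forming bonds: N4-C2 has made 60% of its change in bond order at the transition state, and H4-C8 has made 38% of its change in bond order. On the breaking bonds: N4-H4 has made 51% of its change in bond order, and C2-C8 has made 57% of its change in bond order. Across the ring, the four forming and breaking bonds have made 51% of their change in bond order on average. As to the place of the saddle point between the two sides, the blind forecast that the transition state would be central holds: the saddle point is central.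

The energies remain. What separates the two sides? In the calculation it is a reaction energy that comes to -7.2 kcal/mol. For the back reaction the set's energies give a reverse barrier of 63.4 kcal/mol above the separate products. In the forward direction the saddle point stands at a barrier of 56.3 kcal/mol above the separate reactants. Against this number, the blind forecast of 58.0 kcal/mol for the barrier came out 1.7 kcal/mol too high, which counts as a hit.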